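A forecaster working blind would have the drawn structures and the list of bonds that change, and would have no number from the calculation. The reaction as drawn is `CN(C)C(=O)[CH:6]=[N+:9]=[N-:7].CCO[C:1]#[CH:4]>>CCO[C:1]1=[CH:4][C@@H:6](C(=O)N(C)C)[N:9]=[N:7]1`.

As drawn, from left to right, this step is a 1,3-dipolar cycloaddition of a diazo compound to an alkyne.

Partner A is `CN(C)C(=O)[CH:6]=[N+:9]=[N-:7]`, which bears C6, N7 and N9, and partner B is `[CH:4]#[C:1]OCC`, which bears C1 and C4. Partner A carries a dimethylamide group and one hydrogen on C6, and its chain runs from C6 through N9 to the terminal N7, with a positive formal charge on N9 and a negative one on N7. Partner B carries an ethoxy group on C1 and a hydrogen on C4, and these two carbons share a triple bond. In the drawn product C6-C4 and N7-C1 are new bonds, and they close a ring of five atoms: C1, C4, C6, N9 and N7. C6-N9 drops to a single bond, and C1 and C4 are joined by a double bond.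

The forecaster reasoned that the amide group would draw density from C6 and lower the empty orbital of the three-atom unit. It expected the ethoxy group to push density into the triple bond, most strongly onto C4. The forecaster judged that this pairing would be favourable in energy. It expected the bond between the strongly polarized ends, C6-C4, to be the shorter of the two at the transition state. It thought the lone hydrogen on C4 would leave an open approach to that carbon. It expected N7-C1 to be the longer bond, given the ethoxy group on C1 and the bare terminal nitrogen N7. The forecaster assumed that the stiff triple bond would have to bend at both carbons. It expected that cost to work against the electronic match in the height of the barrier. The forecaster judged that long forming bonds and an already bent alkyne would make the transition state central.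

Along the path the bonds change in one stage. The transition state has the s-trans shape at the carbonyl group on C6, and its reacting atoms form a ring of five atoms. This saddle point carries a single imaginary frequency of 501i cm-1. C6-C4 makes up 63% of the stretching of the two forming bonds in the imaginary mode, and N7-C1 makes up 37% of the stretching of the two forming bonds in the imaginary mode.

The optimised structure has C6-C4 measuring 2.21 Å at the transition state. The forecast of 2.25 Å for C6-C4 was 0.04 Å too long, which counts as a hit. Across the ring, the computed structure has N7-C1 measuring 2.40 Å. The forecast of 2.45 Å for N7-C1 was 0.05 Å too long, which counts as a hit. The product ring shows C6-C4 measuring 1.49 Å at the product end of the path and N7-C1 measuring 1.42 Å.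

Bond orders are Wiberg bond orders in the IAO basis and charges are IAO charges, at B3LYP-D3(BJ)/def2-SVP. The forming bonds come in with a bond order of 0.30 for C6-C4 at the transition state and a bond order of 0.23 for N7-C1. The bonds already present carry a bond order of 1.28 for C6-N9, a bond order of 2.43 for C4-C1 and a bond order of 2.26 for N9-N7. How far have the forming bonds come? C6-C4 stands at 29% of its change in bond order, and N7-C1 stands at 21% of its change in bond order. The two forming bonds have made 25% of their change in bond order on average. The blind forecast that the transition state would be central does not hold: the transition state is early.

Turning to the frontier orbitals of the partners, the gap from the HOMO of partner B to the LUMO of partner A at B3LYP-D3(BJ)/def2-SVP, 4.6 eV, is smaller than the gap from the HOMO of partner A to the LUMO of partner B at B3LYP-D3(BJ)/def2-SVP, 7.8 eV. Between the two molecules, partner A has given up 0.04 e of charge at the transition state, and partner B has taken up 0.04 e of charge at the transition state.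

For the energies, what follows is electronic energy at ωB97M-V/def2-TZVP on geometries from B3LYP-D3(BJ)/def2-SVP in the gas phase, with each barrier counted from the separated molecules, wherever nothing else is named. Over the step as a whole the calculation arrives at a reaction energy that comes to -58.8 kcal/mol between the separate, relaxed molecules of the two sides, in electronic energy at ωB97M-V/def2-TZVP//B3LYP-D3(BJ)/def2-SVP in the gas phase. The cost of bringing each partner to its saddle-point shape is the next question. The electronic distortion energy of partner A at B3LYP-D3(BJ)/def2-SVP in the gas phase, 21.4 kcal/mol, is larger than that of partner B, 11.2 kcal/mol. Against that cost stands an electronic interaction energy of -16.2 kcal/mol between the two distorted partners at the transition state at B3LYP-D3(BJ)/def2-SVP in the gas phase.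

Continuum media come in next. At B3LYP-D3(BJ)/def2-SVP, in electronic energy, the SMD (solvation model based on density) continuum model of acetonitrile in place of the gas phase raises the barrier, counted from the separated molecules, by 1.4 kcal/mol. At B3LYP-D3(BJ)/def2-SVP, in electronic energy, the SMD (solvation model based on density) continuum model of toluene in place of the gas phase moves the barrier, counted from the separated molecules, by 0.2 kcal/mol: the two values count as about the same.

The height of the barrier itself remains. With the saddle point and the minima on both sides kept as optimised at B3LYP-D3(BJ)/def2-SVP, the barrier in electronic energy above the separated molecules in the gas phase comes to 16.5 kcal/mol at B3LYP-D3(BJ)/def2-SVP, 14.8 kcal/mol at B3LYP-D3(BJ)/6-31G(d), 20.0 kcal/mol at M06-2X/6-31G(d), 24.4 kcal/mol at ωB97X-D/def2-TZVP and 22.3 kcal/mol at ωB97M-V/def2-TZVP. The blind forecast of 14.0 kcal/mol for the barrier in electronic energy above the separated molecules at ωB97M-V/def2-TZVP//B3LYP-D3(BJ)/def2-SVP in the gas phase was 8.3 kcal/mol too low.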